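`[N-:9]=[N+:3]=[O:2].C/[CH:5]=[CH:6]/CC#N>>C[C@H:5]1[N:9]=[N:3][O:2][C@@H:6]1CC#N`

`[N-:9]=[N+:3]=[O:2].CC(C)(C)O/[CH:6]=[CH:5]/C>>CC(C)(C)O[C@@H:6]1[O:2][N:3]=[N:9][C@H:5]1C`

Read from left to right, both reactions drawn here are of one class: each is a 1,3-dipolar cycloaddition of nitrous oxide to an alkene.

Both reactions start from the same molecule, nitrous oxide, a chain of three atoms drawn with a terminal nitrogen N9 carrying a formal negative charge, a central nitrogen N3 carrying a formal positive charge, and a terminal oxygen O2. The two alkenes also share their C5 end: C5 carries a hydrogen and a methyl group and is joined by a double bond to C6, which carries a hydrogen and the changed group. In the cyanomethyl member and the tert-butoxy member alike, O2-C6 forms and N9-C5 forms in the same step, O2-N3 drops to a single bond, and C6-C5 drops to a single bond. No link between two atoms breaks outright. The changed group sits directly on C6, an atom that gains a bond: in the cyanomethyl member C6 carries a methylene carbon bearing a cyano group, and in the tert-butoxy member C6 carries the ether oxygen of a tert-butoxy group. Each product is a ring of five atoms, C5, N9, N3, O2 and C6, with a double bond between N9 and N3, the methyl group on C5 and the changed group on C6.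

At 1.0 kcal/mol or less a gap counts as too close to call; electronic energy and the gas phase apply to every barrier here; no structure is optimised anew for either level: the geometries are those of B3LYP-D3(BJ)/def2-SVP; a barrier means, for both members, the height above the separated molecules.

At B3LYP-D3(BJ)/def2-SVP the barrier is 24.8 kcal/mol for the cyanomethyl member and 18.8 kcal/mol for the tert-butoxy member; the gap is 6.0 kcal/mol, and the lower barrier is the tert-butoxy member's.

The cyanomethyl member's barrier stands at 27.9 kcal/mol and the tert-butoxy member's at 22.0 kcal/mol at B3LYP-D3(BJ)/def2-TZVP: the tert-butoxy member has the lower barrier, by 5.9 kcal/mol.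

The barriers move by +3.1 kcal/mol for the cyanomethyl member and by +3.2 kcal/mol for the tert-butoxy member between B3LYP-D3(BJ)/def2-SVP and B3LYP-D3(BJ)/def2-TZVP; with its sign, as the tert-butoxy member's barrier less the cyanomethyl member's, the gap reads -6.0 kcal/mol and then -5.9 kcal/mol: a move of 0.1 kcal/mol.

Over 214 counted pairs, made of 201 reactions of this class, a barrier's move has a median size of 3.3 kcal/mol, a gap's move one of 0.2 kcal/mol, and eight of ten gaps move by no more than 0.5 kcal/mol; of the 120 pairs whose gap is called at B3LYP-D3(BJ)/def2-SVP, the order at B3LYP-D3(BJ)/def2-TZVP is the same in 111, the reverse in none and too close to call in 9; this pair is one of those counted.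

With a further pair of the class in view, the estimate of the gap at B3LYP-D3(BJ)/def2-TZVP is the gap at B3LYP-D3(BJ)/def2-SVP, to within 0.5 kcal/mol in eight cases of ten; a single barrier is another matter: its median move, 3.3 kcal/mol, is at least twice the gap's, 0.2 kcal/mol; the 0.5 kcal/mol comes from the spread of the gaps' moves and says nothing of the error of either level.

The gap of this pair moves by 0.1 kcal/mol, which lies within the 0.5 kcal/mol that covers eight cases of ten; the tert-butoxy member has the lower barrier at B3LYP-D3(BJ)/def2-SVP and at B3LYP-D3(BJ)/def2-TZVP alike: the order holds.

How often such an estimate holds was counted on some computed cases of the class; for further cases it may hold less often.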